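In the step `c1ccc([C:2](Cc2cccnc2)=[O:1])cc1.[IrH+:4]<-1<-2<-3<-4<-5(<-[cH-]6[cH]1[cH]4[cH]3[cH]26)[N:3](S(c1ccc(cc1)C)(=O)=O)CC[NH2:5]5>>c1ccc([C@@H:2](Cc2cccnc2)[OH:1])cc1.[Ir+:4]<-1<-2<-3<-45([N:3](CC[NH:5]5)S(c5ccc(C)cc5)(=O)=O)<-[cH]5[cH]1[cH-]2[cH]4[cH]35`, as the drawing has it, C2-H4 and O1-H5 form while Ir4-H4 and N5-H5 break. The step is the reduction of a carbonyl group by an iridium hydride and the amine bound beside it. In the starting complex Ir4 bears cyclopentadienyl and a tosylated ethylenediamine. The metal also carries the hydride H4, and the amine nitrogen N5 carries H5 beside a second hydrogen. The ketone carbon C2 bears a phenyl ring and a methylene group linked to a pyridine ring. The whole is neutral, as the charges drawn on the metal and on its ring cancel. The two molecules make up one complex at the start and at the end. The neural network potential OrbMol v2 supplied coordinates and energies. In the arrangement computed, the aromatic ring on C2 points away from the ring ligand of Ir4.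

The forecaster had the structures, the type of step, the method and a remark on the start, but no number. The forecaster took the hydride to be only moderately rich, for the sulfonyl group withdrew electron density and the bare ring gave less than a permethylated ring would. It judged N5-H5 a fairly acidic hydrogen-bond donor and reasoned that O1 was probably already held by H5 in the starting complex, which built part of the usual stabilisation into the reference. Transfer was pictured as concerted but uneven: H4 would reach C2 first, H5 would follow late, and the amine hydrogen would relieve the charge building on O1. The forecaster reasoned that the aryl group on C2 would cost something on pyramidalisation yet modestly stabilise that charge, that the pyridylmethyl arm would help hydride attack, and that the lost contact between the aryl and cyclopentadienyl rings tipped the estimate slightly upward. For the end, the forecaster weighed lost conjugation and a strained amido fragment against a strong hydrogen bond from the new hydroxyl to N5, and judged the step slightly uphill. At the transition state, Ir4-H4 was pictured as stretched only modestly and C2-H4 as still long.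

OrbMol v2 imitates ωB97M-V/def2-TZVPD, and a small network taught at that level on similar steps corrected its electronic energies. Zero-point energy is left out of the electronic energies, while a hydrogen moves in this step. Barriers count from the first minimum, in gas-phase electronic energy. The step has an activation barrier of 21.8 kcal/mol and a return barrier of 17.6 kcal/mol. The barrier starts from a single conformer and arrangement of the partners, and a lower one may exist. For the barrier the forecast stood at 9.0 kcal/mol, 12.8 kcal/mol too low. The second minimum sits 4.2 kcal/mol above the first, and the guess of 2.0 kcal/mol for the end minus the start turned out 2.2 kcal/mol too low.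

At the transition state the hydride lies nearer to carbon than to the metal but still bridges both, and the proton is on the move. At the transition state C2-H4 is 1.24 Å, at the end 1.10 Å. For C2-H4 at the transition state the forecast stood at 1.55 Å, 0.31 Å too long. At the start Ir4-H4 is 1.59 Å, at the saddle point 1.89 Å. For Ir4-H4 in the transition structure the forecast came to 1.72 Å, 0.17 Å too short. At the start N5-H5 is 1.02 Å, at the saddle point 1.19 Å. The saddle-point length of O1-H5 is left out, as the method fixes it less well. At the end O1-H5 reads 0.97 Å. In the carbonyl unit, at the transition state O1-C2 measures 1.33 Å; it is 1.22 Å at the start and 1.42 Å at the end. Within the chelate, Ir4-N5 goes from 2.14 Å at the start to 2.08 Å in the transition state and to 1.93 Å at the end, and at the start Ir4-N3 is 2.09 Å, at the saddle point 2.06 Å, at the end 2.02 Å. Along the moving hydrogens, the angle Ir4-H4-C2 is 151° at the saddle point, and at the transition state the angle N5-H5-O1 comes to 167°.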